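How high is the barrier for this step, and how much does its number depend on the level of theory?

Start with the four bonds in `C1COC([CH2:7][OH:4])O1.FC[CH:6]=[O:8]>>C1COC([CH:7]=[O:4])O1.FC[CH2:6][OH:8]`: H7-C6 and H4-O8 form, H7-C7 and O4-H4 break. H7 leaves C7 for C6, and H4 leaves O4 for O8. Now look at the two partners. In `[OH:4][CH2:7]C1OCCO1` the carbon C7 carries the oxygen O4 and is joined to a carbon of a five-membered ring with two ring oxygens. In `[O:8]=[CH:6]CF` the carbon C6 is double-bonded to O8, and the carbon next to it carries a fluorine. On the product side, C7-O4 rises to a double bond in `O=CC1OCCO1`, and C6-O8 drops to a single bond in `OCCF`. The ring and the fluorine-bearing carbon take no part in the drawn bond changes.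

As drawn, from left to right, this step is an uncatalysed transfer of two hydrogens from an alcohol to a carbonyl group.

The drawn structures name the bonds; the height of the saddle point between the two sides is a matter for calculation. The saddle point and the minima on both sides were optimised at B3LYP-D3(BJ)/def2-SVP. Every other level below is a single point on those geometries. That leaves three questions open. How high does the saddle point stand above the separated molecules at each level? What separates the two sides at each level? And how large is the gap between each level and the level of the geometry?

Let us take the barrier now. The setting, unless another is named: electronic energy, B3LYP-D3(BJ)/def2-SVP, the gas phase, with a barrier measured from the separated molecules. For the saddle point as optimised, the calculation gives a barrier of 19.7 kcal/mol above the separated molecules, in electronic energy at B3LYP-D3(BJ)/def2-SVP in the gas phase. The level sharing the optimisation's basis set comes next, with a barrier of 17.8 kcal/mol above the separated molecules, in electronic energy at PBE0-D3(BJ)/def2-SVP//B3LYP-D3(BJ)/def2-SVP in the gas phase. Two levels on a second basis set remain. One of them yields a barrier of 28.6 kcal/mol above the separated molecules, in electronic energy at M06-2X/def2-TZVP//B3LYP-D3(BJ)/def2-SVP in the gas phase. The other yields a barrier of 29.8 kcal/mol above the separated molecules, in electronic energy at ωB97M-V/def2-TZVP//B3LYP-D3(BJ)/def2-SVP in the gas phase.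

Now the balance between the two sides, taken in the same order. The calculation starts from a reaction energy of 2.3 kcal/mol between the separate, relaxed molecules of the two sides, in electronic energy at B3LYP-D3(BJ)/def2-SVP in the gas phase. Beside it stands a reaction energy of 2.7 kcal/mol between the separate, relaxed molecules of the two sides, in electronic energy at PBE0-D3(BJ)/def2-SVP//B3LYP-D3(BJ)/def2-SVP in the gas phase. Next comes a reaction energy of 2.3 kcal/mol between the separate, relaxed molecules of the two sides, in electronic energy at M06-2X/def2-TZVP//B3LYP-D3(BJ)/def2-SVP in the gas phase. The remaining entry is a reaction energy of 2.2 kcal/mol between the separate, relaxed molecules of the two sides, in electronic energy at ωB97M-V/def2-TZVP//B3LYP-D3(BJ)/def2-SVP in the gas phase.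

That brings us to the second half of your question: how far does each barrier stand from the one at the level of the geometry? Begin with the level on the shared basis set. Set against B3LYP-D3(BJ)/def2-SVP, PBE0-D3(BJ)/def2-SVP//B3LYP-D3(BJ)/def2-SVP lowers the barrier, counted from the separated molecules, by 1.9 kcal/mol; both barriers are in electronic energy in the gas phase. On the second basis set, set against B3LYP-D3(BJ)/def2-SVP, M06-2X/def2-TZVP//B3LYP-D3(BJ)/def2-SVP raises the barrier, counted from the separated molecules, by 8.9 kcal/mol; both barriers are in electronic energy in the gas phase. And for the remaining level, set against B3LYP-D3(BJ)/def2-SVP, ωB97M-V/def2-TZVP//B3LYP-D3(BJ)/def2-SVP raises the barrier, counted from the separated molecules, by 10.1 kcal/mol; both barriers are in electronic energy in the gas phase.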